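In `CO[C:3](=[CH2:9])[O:6][CH2:7][C:1](c1ccccn1)=[CH2:2]` a methoxy group and the methylene end C9 sit on C3, and O6 ties C3 to C7. C7 is joined to C1, which carries a pyridyl ring and the methylene end C2. The product is `CO[C:3]([CH2:9][CH2:2][C:1](c1ccccn1)=[CH2:7])=[O:6]`, in which C3 belongs to a methyl ester and C1 carries the pyridyl ring.

Which bonds change? C9-C2 forms and O6-C7 breaks. C3-O6 rises to a double bond and C7-C1 rises to a double bond. C9-C3 drops to a single bond and C1-C2 drops to a single bond.

As drawn, from left to right, this step is a Claisen-type [3,3]-sigmatropic rearrangement of an allyl vinyl or allyl aryl ether, sulfide or amine.

At the transition state the reacting atoms form a ring of six atoms, in a boat.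

What might the structures alone promise? The forecaster reasoned that the methoxy group on C3 would bring the barrier down. It reasoned that the pyridyl ring on C1 would stabilise the partial positive character at the allylic carbon, which is probably mistaken, since the ring is electron-poor and sits on the middle carbon of the allyl unit. The boat was thought to raise the barrier again through eclipsing along the forming and breaking bonds. The forecaster reasoned that the step would trade a weak carbon-carbon double bond for the carbonyl of an ester and a new carbon-carbon single bond. It expected the carbonyl to be the main gain and, mistakenly, the new alkene's conjugation with the ring to add a little more, though the reactant's alkene is already conjugated with that ring. The step should therefore release energy clearly.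

How high is the barrier? Unless something else is named, an energy here is an electronic energy at ωB97M-V/def2-TZVP on geometries from B3LYP-D3(BJ)/def2-SVP in the gas phase and a barrier is counted from the reactant at its lowest located minimum. The calculation arrives at a 24.5 kcal/mol barrier at ωB97M-V/def2-TZVP//B3LYP-D3(BJ)/def2-SVP in the gas phase, in electronic energy, above the reactant at its lowest located minimum. For the height of the saddle point, the blind forecast of 28.0 kcal/mol for the barrier in electronic energy above the reactant at its lowest located minimum at ωB97M-V/def2-TZVP//B3LYP-D3(BJ)/def2-SVP in the gas phase proved 3.5 kcal/mol too high.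

What becomes of that figure in other kinds of energy? Zero-point vibrations enter first, and the saddle point then stands at a 23.7 kcal/mol barrier at ωB97M-V/def2-TZVP//B3LYP-D3(BJ)/def2-SVP in the gas phase, in electronic energy with zero-point energy, above the reactant at its lowest located minimum.

The enthalpy of activation is the difference in enthalpy between the saddle point and the reactant, the heat taken up on reaching the top at constant pressure. The step has a 23.1 kcal/mol barrier at ωB97M-V/def2-TZVP//B3LYP-D3(BJ)/def2-SVP in the gas phase, in enthalpy, above the reactant at its lowest located minimum.

Free energy brings a 25.8 kcal/mol barrier at ωB97M-V/def2-TZVP//B3LYP-D3(BJ)/def2-SVP in the gas phase, in free energy (harmonic, 1 atm), above the reactant at its lowest located minimum, and a change of standard state gives a 25.8 kcal/mol barrier at ωB97M-V/def2-TZVP//B3LYP-D3(BJ)/def2-SVP in the gas phase, in free energy (harmonic, 1 M), above the reactant at its lowest located minimum. With the low modes treated apart, the figure is a 24.8 kcal/mol barrier at ωB97M-V/def2-TZVP//B3LYP-D3(BJ)/def2-SVP in the gas phase, in free energy (low modes after Grimme, 1 atm), above the reactant at its lowest located minimum, and the change of standard state gives a 24.8 kcal/mol barrier at ωB97M-V/def2-TZVP//B3LYP-D3(BJ)/def2-SVP in the gas phase, in free energy (low modes after Grimme, 1 M), above the reactant at its lowest located minimum.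

What do other levels make of the same geometries? On the geometries optimised at B3LYP-D3(BJ)/def2-SVP, the saddle point's and those of the minima on both sides, the barrier in electronic energy above the reactant at its lowest located minimum in the gas phase comes to 19.0 kcal/mol at B3LYP-D3(BJ)/def2-SVP, 18.7 kcal/mol at B3LYP-D3(BJ)/def2-TZVP, 21.0 kcal/mol at PBE0-D3(BJ)/def2-SVP and 24.5 kcal/mol at ωB97M-V/def2-TZVP. With B3LYP-D3(BJ)/def2-SVP as the reference, B3LYP-D3(BJ)/def2-TZVP//B3LYP-D3(BJ)/def2-SVP moves the barrier, counted from the reactant at its lowest located minimum, by no more than 0.3 kcal/mol, in electronic energy in the gas phase: the two values count as about the same. With B3LYP-D3(BJ)/def2-SVP as the reference, PBE0-D3(BJ)/def2-SVP//B3LYP-D3(BJ)/def2-SVP gives a barrier, counted from the reactant at its lowest located minimum, that is 2.0 kcal/mol higher, in electronic energy in the gas phase.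

Where does the step lead? The step ends with a reaction energy of -36.6 kcal/mol at B3LYP-D3(BJ)/def2-SVP in the gas phase, in electronic energy, between the minima at the two ends of the path. It also has a reaction energy of -36.8 kcal/mol at ωB97M-V/def2-TZVP//B3LYP-D3(BJ)/def2-SVP in the gas phase, in electronic energy, between the minima at the two ends of the path. It further shows a reaction energy of -37.3 kcal/mol at ωB97M-V/def2-TZVP//B3LYP-D3(BJ)/def2-SVP in the gas phase, in electronic energy, between the reactant and the product, each at its lowest located minimum. The blind forecast of -21.0 kcal/mol for the reaction energy in electronic energy between the reactant and the product, each at its lowest located minimum at ωB97M-V/def2-TZVP//B3LYP-D3(BJ)/def2-SVP in the gas phase proved 16.3 kcal/mol too high.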